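`[H]/[N:9]=[C:8]1/CC1(C)C.O=[CH:6][NH2:5]`

Six atoms make up the ring in which everything happens at the saddle point: N9, C8, H6, C6, N5 and H5. To see how that ring comes about, start from the two molecules as drawn. The imine `[H]/[N:9]=[C:8]1/CC1(C)C` has a cyclopropane ring with two methyl groups on one carbon and an exocyclic double bond from C8 to N9. Its partner is formamide, `[NH2:5][CH:6]=O`, which carries one hydrogen, H6, on the carbonyl carbon C6 and another, H5, on the neighbouring nitrogen N5. With the labels in place the whole change is `[H]/[N:9]=[C:8]1/CC1(C)C.O=[CH:6][NH2:5]>>CC1(C)C[CH:8]1[NH2:9].O=[C:6]=[NH:5]`.

Formamide hands over both hydrogens. The bond C8-H6 forms and the bond N9-H5 forms, while C6-H6 breaks and N5-H5 breaks. In the same step C8-N9 drops to a single bond and N5-C6 rises to a double bond. What is left is the amine `CC1(C)CC1N`, with its three-membered ring untouched, and `N=C=O`. For a chemist at the drawing board this is a transfer hydrogenation of an imine, with formamide as the source of the two hydrogens.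

Two practical questions are open. How high is the barrier for passing both hydrogens across? And how does that number differ from one level of theory to another? A word on conventions is needed before any energy: the level is B3LYP-D3(BJ)/def2-SVP in the gas phase and the energies are given in electronic energy, unless something else is named; a barrier is counted from the separated molecules. The saddle point and the minima on both sides were optimised at that level, and every other level is a single point on those structures.

At the geometry's own level the calculation finds a barrier in electronic energy above the separated molecules at B3LYP-D3(BJ)/def2-SVP in the gas phase that comes to 25.7 kcal/mol. The products come out with a reaction energy in electronic energy between the separate, relaxed molecules of the two sides at B3LYP-D3(BJ)/def2-SVP in the gas phase that comes to -16.5 kcal/mol.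

Next comes the same functional and basis set with the correction term left off, which yields a barrier in electronic energy above the separated molecules at B3LYP/def2-SVP//B3LYP-D3(BJ)/def2-SVP in the gas phase that comes to 30.9 kcal/mol. As for the shift, set against B3LYP-D3(BJ)/def2-SVP, B3LYP/def2-SVP//B3LYP-D3(BJ)/def2-SVP raises the barrier, counted from the separated molecules, by 5.2 kcal/mol, both in electronic energy in the gas phase. The reaction energy here is a reaction energy in electronic energy between the separate, relaxed molecules of the two sides at B3LYP/def2-SVP//B3LYP-D3(BJ)/def2-SVP in the gas phase that comes to -16.0 kcal/mol.

The third level in the series gives a barrier in electronic energy above the separated molecules at M06-2X/def2-TZVP//B3LYP-D3(BJ)/def2-SVP in the gas phase that comes to 34.7 kcal/mol. In terms of the shift, set against B3LYP-D3(BJ)/def2-SVP, M06-2X/def2-TZVP//B3LYP-D3(BJ)/def2-SVP raises the barrier, counted from the separated molecules, by 9.1 kcal/mol, both in electronic energy in the gas phase. For the two sides of the equation it returns a reaction energy in electronic energy between the separate, relaxed molecules of the two sides at M06-2X/def2-TZVP//B3LYP-D3(BJ)/def2-SVP in the gas phase that comes to -19.0 kcal/mol.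

What does the fourth level make of the same saddle point? Its answer is a barrier in electronic energy above the separated molecules at ωB97M-V/def2-TZVP//B3LYP-D3(BJ)/def2-SVP in the gas phase that comes to 36.0 kcal/mol. Its value for the overall change is a reaction energy in electronic energy between the separate, relaxed molecules of the two sides at ωB97M-V/def2-TZVP//B3LYP-D3(BJ)/def2-SVP in the gas phase that comes to -17.8 kcal/mol. Against the starting point, set against B3LYP-D3(BJ)/def2-SVP, ωB97M-V/def2-TZVP//B3LYP-D3(BJ)/def2-SVP raises the barrier, counted from the separated molecules, by 10.3 kcal/mol, both in electronic energy in the gas phase.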